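The reactant `O=CC/C=C/O` is an open chain, drawn with labels as `O/[CH:3]=[CH:8]/[CH2:2][CH:5]=[O:1]`. C3 carries a hydroxyl group and the hydrogen H3, and it is doubly bonded to C8. C8 is joined to the methylene carbon C2, which in turn is joined to the aldehyde carbon C5 with its oxygen O1. Counted from H3 through C3, C8, C2 and C5 to O1, six atoms are available for a cyclic shift, and the reacting atoms form a ring of six atoms in the transition state. The products are `[CH2:2]=[CH:5][OH:1]` and `[CH:8]#[C:3]O`. To reach them, O1-H3 forms, H3-C3 breaks and C2-C8 breaks. In the drawn structures the double bond between C3 and C8 becomes a triple bond, while the aldehyde end becomes an enol, with C2-C5 rising to a double bond and C5-O1 dropping to a single bond.

What would one expect from these structures alone? The forecaster reasoned that the hydroxyl group on C3 should make the loosening of H3-C3 cheap. It reasoned that the hydrogen transfer would therefore begin with the departure from carbon, and that H3-C3 would change before O1-H3. The forecaster judged the making of the hydroxyl-bearing alkyne and the cleavage of a carbon-carbon single bond to be the costly parts; it mistook that bond for an unactivated one, although C2 is α to the aldehyde carbonyl. On the barrier, it expected a value of the kind it associated with thermal fragmentations that create a triple bond. The forecaster thought the step should cost energy overall, and it expected for that reason a transition state resembling the products. The forecaster pictured a single transition state without an intermediate, so that the path would run in one stage.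

Two conventions are needed for following the path. For the energies, the level is B3LYP-D3(BJ)/def2-SVP in the gas phase and the energies are given in electronic energy, unless something else is named; a barrier is counted from the minimum at the reactant end of the path. For the bonds, bond orders are Wiberg bond orders in the IAO basis and charges are IAO charges.

The place to look at the reactant end is the gap between O1 and H3 and the state of the two bonds that have to go. In the calculation, 2% into the stretch of the path in which the bonds change, the electronic energy at B3LYP-D3(BJ)/def2-SVP in the gas phase stands at 19.4 kcal/mol above the minimum at the reactant end of the path; O1-H3 is 1.76 Å long (bond order 0.05), H3-C3 is 1.09 Å long (0.89), C2-C8 is 1.64 Å long (0.95).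

Where does the top of the path lie? According to the calculation, the transition state comes at 67% of the stretch of the path in which the bonds change. On its position, the blind forecast that the transition state would be late holds: judged by how far the bond changes have come, the transition state is late. The calculation gives for the climb a barrier of 78.7 kcal/mol in electronic energy above the minimum at the reactant end of the path at B3LYP-D3(BJ)/def2-SVP in the gas phase. On the same geometries a second functional yields a barrier of 81.8 kcal/mol in electronic energy above the minimum at the reactant end of the path at ωB97M-V/def2-TZVP//B3LYP-D3(BJ)/def2-SVP in the gas phase. As for the height, the blind forecast of 55.0 kcal/mol for the barrier in electronic energy above the minimum at the reactant end of the path at B3LYP-D3(BJ)/def2-SVP in the gas phase came out 23.7 kcal/mol too low.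

Do the three bonds change one after the other? For the new bond to oxygen, the calculation finds that O1-H3 is half changed at 62% of the stretch of the path in which the bonds change. For the bond from hydrogen to carbon, H3-C3 is half changed at 61% of that stretch. For the carbon-carbon bond, C2-C8 is half changed at 58% of that stretch. On the sequence of the two bonds to hydrogen, the blind forecast that H3-C3 would change before O1-H3 along the path stays open: the calculation does not settle it. On the shape of the path, the forecast that the path would run in one stage holds: along the path the bonds change in one stage.

What remains to inspect is the product end, where the two fragments and the position of H3 are the things to look at. In the calculation, 98% into the stretch of the path in which the bonds change, the electronic energy at B3LYP-D3(BJ)/def2-SVP in the gas phase stands at 70.4 kcal/mol above the minimum at the reactant end of the path; O1-H3 is 0.99 Å long (bond order 0.79), H3-C3 is 1.94 Å long (0.07), C2-C8 is 2.54 Å long (0.07).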